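The first thought on seeing `C[C:3](=[CH2:5])/[C:6](Cl)=[CH:9]\[CH3:1]>>C/[C:3]([CH3:5])=[C:6](\Cl)[CH:9]=[CH2:1]` is of a hydrogen on the move. H1 sits on the methyl carbon C1 at one end of a chain of five carbons, and it ends up on the methylene carbon C5 at the other end. The bond H1-C1 breaks and the bond H1-C5 forms. C1-C9 and C6-C3 gain double-bond character, while C9-C6 and C3-C5 drop to a single bond. C3 carries a methyl group and C6 carries a chlorine atom, and both stay where they are. As drawn, from left to right, this step is a [1,5]-sigmatropic hydrogen shift.

How costly should this shift be? The forecaster pictured one concerted move across the diene. It reasoned that this would be costly because the old bond to carbon would be only partly broken when the new one was partly made. The reacting atoms would also have to align precisely. The forecaster judged the methyl group on C3 and the chlorine on C6 to be spectators, so it expected them to change that cost very little.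

What should the transition state look like? The forecaster assumed a step close to neutral in energy, with the hydrogen passing between two carbon centres of similar character. It concluded that the transition state should be central. It expected the two bonds to H1 to be of almost equal length there. The breaking bond H1-C1 should be marginally the longer, the forecaster reasoned, because the product should lie slightly below the reactant, but this runs the Hammond postulate backwards: a downhill step points to an earlier transition state, with the breaking bond the shorter.

How high is the climb? The setting, unless another is named: electronic energy, ωB97M-V/def2-TZVP//B3LYP-D3(BJ)/def2-SVP, the gas phase, with a barrier measured from the minimum at the reactant end of the path. The calculation arrives at a barrier of 38.5 kcal/mol above the minimum at the reactant end of the path, in electronic energy at ωB97M-V/def2-TZVP//B3LYP-D3(BJ)/def2-SVP in the gas phase. The blind forecast of 35.5 kcal/mol for the barrier in electronic energy above the minimum at the reactant end of the path at ωB97M-V/def2-TZVP//B3LYP-D3(BJ)/def2-SVP in the gas phase turned out 3.0 kcal/mol too low.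

How do the two ends of the path compare? The balance of the step is a 0.7 kcal/mol reaction energy between the minima at the two ends of the path, in electronic energy at ωB97M-V/def2-TZVP//B3LYP-D3(BJ)/def2-SVP in the gas phase.

How long are the two bonds to the moving hydrogen at the saddle point? The breaking bond begins as H1-C1 at 1.10 Å at the reactant end of the path. The optimised saddle point has H1-C1 at 1.43 Å at the transition state. The forecast of 1.42 Å for H1-C1 turned out 0.01 Å too short, which counts as a hit. The forming bond ends as H1-C5 at 1.10 Å at the product end of the path. That saddle point also has H1-C5 at 1.43 Å at the transition state. The forecast of 1.40 Å for H1-C5 turned out 0.03 Å too short, which counts as a hit.

What do the three atoms of the transfer carry? By bond order is meant the Wiberg bond order in the IAO basis, by charge the IAO charge, at B3LYP-D3(BJ)/def2-SVP. The moving hydrogen appears as H1 with a charge of 0.14 e at the reactant end of the path and H1 with a charge of 0.15 e at the transition state. The carbon it leaves appears as C1 with a charge of -0.39 e at the reactant end of the path and C1 with a charge of -0.35 e at the transition state. The carbon it reaches appears as C5 with a charge of -0.29 e at the reactant end of the path and C5 with a charge of -0.35 e at the transition state.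

How far have the bonds come at the saddle point? Along the path the bonds change in one stage. The structure at the top shows H1-C5 with a bond order of 0.47 at the transition state and H1-C1 with a bond order of 0.46. Along the carbon chain it shows C1-C9 with a bond order of 1.38 and C6-C3 with a bond order of 1.38. The two remaining links of the chain are C9-C6 with a bond order of 1.45 and C3-C5 with a bond order of 1.36. Measured as progress, H1-C5 stands at 49% of its change in bond order, and H1-C1 stands at 52% of its change in bond order. The two forming and breaking bonds have made 50% of their change in bond order on average. The blind forecast that the transition state would be central holds: the saddle point is central.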